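`N#C[C:7]#[N+:3][O-:9].CO[C:1]1=[CH:4]CCC1=O`

Two bonds have to be made: C7-C1 forms and O9-C4 forms. The rest of the change is a shift within bonds that already exist. The partners are `N#C[C:7]#[N+:3][O-:9]` and `CO[C:1]1=[CH:4]CCC1=O`, and what they give is `CO[C@:1]12C(=O)CC[C@H:4]1[O:9][N:3]=[C:7]2C#N`.

What can be read off the drawings? In the three-atom unit, C7 carries a cyano group and is joined to N3 by a triple bond. N3 has a formal positive charge and O9 a formal negative one. In the other partner, C1 and C4 are joined by a double bond inside a ring of five carbon atoms. C1 bears the methoxy group and stands next to the carbonyl carbon, while C4 bears a hydrogen.

What becomes of the old bonds? C7-N3 drops to a double bond. C1-C4 drops to a single bond. C1 and C4 remain neighbours in the carbon ring and become members of a new ring as well, so the product is bicyclic, with the two rings sharing one edge. The new ring holds C1, C4, O9, N3 and C7, and the reacting atoms form a ring of five atoms at the transition state.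

Three things stay open. Where on the way from reactants to product does the transition state lie? How do the two new bonds stand relative to each other at that place? How high is the barrier?

To follow the bonds a yardstick is needed: by bond order is meant the Wiberg bond order in the IAO basis. The energies need a convention too: barriers are counted from the complex of the two partners; unless something else is named they are given in electronic energy, in the gas phase, at B3LYP-D3(BJ)/def2-SVP.

Does the path have a resting place between its two ends? In the calculation, the path has a single stage.

The place to look near the reactant end is the pair of gaps across which the new bonds are to be made, from C7 to C1 and from O9 to C4. The computed path has a point there: 5% into the stretch of the path in which the bonds change, the electronic energy at B3LYP-D3(BJ)/def2-SVP in the gas phase stands at 13.3 kcal/mol above the complex of the two partners; C7-C1 is 2.60 Å long (bond order 0.05), O9-C4 is 2.47 Å long (0.07).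

Next, the same two gaps are worth watching at the top of the energy profile, along with the bond orders that go with them. Where is that top? According to the calculation, the transition state comes at 33% of the stretch of the path in which the bonds change. At this place, 33% into the stretch of the path in which the bonds change, the electronic energy at B3LYP-D3(BJ)/def2-SVP in the gas phase stands at 18.9 kcal/mol above the complex of the two partners; C7-C1 is 2.30 Å long (bond order 0.24), O9-C4 is 2.18 Å long (0.27).

How is such a position to be named? Judged by how far the bond changes have come, the transition state is early.

Has one of the two new bonds come further than the other at the top? The bond orders give the answer: at the transition state, O9-C4 and C7-C1 are about equally far along.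

What remains is the height of the climb. The geometry's own level yields an 18.9 kcal/mol barrier in electronic energy above the complex of the two partners at B3LYP-D3(BJ)/def2-SVP in the gas phase. A second energy evaluation on the same structures yields a 21.4 kcal/mol barrier in electronic energy above the complex of the two partners at ωB97M-V/def2-TZVP//B3LYP-D3(BJ)/def2-SVP in the gas phase.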